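Which bonds have to be made and which broken, atom by atom, in `COC(=O)[C:7]#[N+:1][N-:2]C.COC(=O)[C:6]#[N:4]>>COC(=O)[c:7]1[n:1][n:2](C)[c:6](C(=O)OC)[n:4]1`?

As drawn, from left to right, this step is a 1,3-dipolar cycloaddition of a nitrile imine to a nitrile.

Two bonds are new on the product side: C7-N4 forms, and N2-C6 forms. No bond is lost outright, and no atom leaves its partner. Among the old bonds, C7-N1 is drawn as a triple bond on the left and as a ring bond on the right, and so is N4-C6.

Now take the left side, one molecule at a time. The nitrile imine has the sequence C7, N1, N2, with the formal positive charge on N1 and the formal negative charge on N2. C7 carries a methyl ester group through its carbonyl carbon, and N2 carries a methyl group. Its partner is a nitrile, with C6 triply bonded to N4. C6 carries a methyl ester group as well, and N4 has no substituent.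

On the right stands one molecule, a five-membered triazole ring without formal charges. The ring runs C7, N1, N2, C6, N4 and back to C7. It bears ester groups on C7 and C6 and a methyl group on N2.

A reaction energy is the difference between the separate, relaxed molecules of the two sides; the comparison is of electronic energies in the gas phase; the geometries come from B3LYP-D3(BJ)/def2-SVP and stay the same at both levels. For this step the calculation gives a reaction energy of -90.4 kcal/mol at B3LYP-D3(BJ)/def2-SVP and of -81.2 kcal/mol at B3LYP-D3(BJ)/def2-TZVP; the shift is +9.2 kcal/mol. Among the 63 steps counted for this class, the shift has its median at +9.2 kcal/mol; +8.1 kcal/mol to +10.5 kcal/mol holds eight of ten; among those counted, this step lies inside that span. With a further step of this class in hand, add 9.2 kcal/mol to its reaction energy at B3LYP-D3(BJ)/def2-SVP to estimate the one at B3LYP-D3(BJ)/def2-TZVP, give or take 1.3 kcal/mol (how far that span reaches from its median); the margin tells how well the one level can stand in for the other in this class, not how accurate either is. On this step -90.4 kcal/mol plus 9.2 kcal/mol gives -81.2 kcal/mol, which is the value computed at B3LYP-D3(BJ)/def2-TZVP to the tenth.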